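Look at the two chains on the board, `C/[CH:7]=[CH:1]/[CH:5]=[CH:6]/C#N` and `C/[CH:7]=[CH:1]/[CH:5]=[CH:6]/OC`, each meeting the aldehyde `C[CH:3]=[O:2]`. Both carry a methyl group on C7, at one end of the chain. At the other end sits C6, and C6 holds the group we vary: cyano in one member, methoxy in the other. Where does that group sit relative to the reacting atoms? Directly on one of them. Two bonds form: C6-C3 joins the chain to the carbonyl carbon, and C7-O2 joins it to the carbonyl oxygen. At the transition state the reacting atoms form a ring of six atoms, exo in both members.

What would you expect from the structures alone? The forecaster reasoned that the carbonyl group offered a low-lying empty orbital centred on C3, so that an electron-rich diene would suit it best. It reasoned that the methoxy group would donate through its oxygen and lift the filled orbital of the diene; that lift should strengthen the developing C6-C3 contact. The forecaster argued that the cyano group would do the opposite, and that the carbonyl oxygen would be too weak a nucleophile to make up for it. It thought that the donation would be strongest at the remote end C7, and it judged that this imperfect match would be outweighed. The forecaster concluded that the methoxy member would have the lower barrier and guessed a size for the gap.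

Energies are given in electronic energy at ωB97M-V/def2-TZVP//B3LYP-D3(BJ)/def2-SVP in the gas phase, unless something else is named, and a barrier is counted from the separated molecules. The blind forecast that the methoxy member would have the lower barrier does not hold: the barrier in electronic energy above the separated molecules at ωB97M-V/def2-TZVP//B3LYP-D3(BJ)/def2-SVP in the gas phase for the cyano member, 24.1 kcal/mol, is lower than that for the methoxy member, 28.3 kcal/mol. On the size of the gap, the blind forecast of 3.0 kcal/mol for the gap by which the methoxy member would lie below the other, both barriers taken in electronic energy above the separated molecules at ωB97M-V/def2-TZVP//B3LYP-D3(BJ)/def2-SVP in the gas phase, came out 7.2 kcal/mol too large. Set side by side, the barrier in electronic energy above the separated molecules at ωB97M-V/def2-TZVP//B3LYP-D3(BJ)/def2-SVP in the gas phase of the cyano member lies 4.2 kcal/mol below that of the methoxy member.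

So what do the two transition states look like? The charges are IAO charges and the bond orders are of Wiberg's kind, in the IAO basis, at B3LYP-D3(BJ)/def2-SVP. Start with the bond at the atom that carries the group: C6-C3 has covered 42% of the way to its product bond order at the transition state of the cyano member, and C6-C3 has covered 47% of the way to its product bond order at the transition state of the methoxy member. What sits on the atoms of that bond? The charge on C6 at the transition state of the cyano member, -0.22 e, is more negative than that at the transition state of the methoxy member, 0.05 e. At the carbonyl end, the charge on C3 at the transition state of the cyano member, 0.18 e, is more positive than that at the transition state of the methoxy member, 0.14 e.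

Now cross to the other end of the ring, the one carrying the methyl group. The share of its change in bond order that C7-O2 has made at the transition state of the methoxy member, 42%, and that at the transition state of the cyano member, 42%, are about the same. On the carbon of that bond, the charge on C7 at the transition state of the methoxy member, 0.03 e, is more negative than that at the transition state of the cyano member, 0.06 e. The oxygen partner shows O2 with a charge of -0.43 e at the transition state of the cyano member, and the other member shows O2 with a charge of -0.45 e at the transition state of the methoxy member.

How evenly do the two new bonds grow in the cyano case? At the transition state of the cyano member, C7-O2 and C6-C3 are about equally far along. And the position of the saddle point along the path? The transition state is central in both members.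

Where does the step end? The reaction energy in electronic energy between the separate, relaxed molecules of the two sides at ωB97M-V/def2-TZVP//B3LYP-D3(BJ)/def2-SVP in the gas phase for the methoxy member, -22.3 kcal/mol, is higher than that for the cyano member, -24.2 kcal/mol. Back at the two barriers, the barrier in electronic energy above the separated molecules at B3LYP-D3(BJ)/def2-SVP in the gas phase for the cyano member, 19.8 kcal/mol, is lower than that for the methoxy member, 23.1 kcal/mol.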